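This case rests on what sits on the reacting atoms, and the drawing alone says a good deal about that. One partner is the nitrile sulfide `O=C([C:1]#[N+:8][S-:7])C(F)(F)F`, a chain of three atoms, C1, N8 and S7. C1 is joined to N8 by a triple bond, and N8 to S7 by a single bond. N8 carries a formal positive charge and S7 a formal negative charge. The remaining substituent on C1 is a carbonyl group, which in turn bears a trifluoromethyl group. The other partner is the ketone `C[C:4](=[O:2])c1cccs1`. Its carbonyl carbon, C4, carries a methyl group and a thiophene ring, and its carbonyl oxygen is O2. The sulfur atom of that thiophene ring is a different atom from S7, and the ring stays as drawn throughout.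

With labels on the reacting atoms, the step reads `O=C(C(F)(F)F)[C:1]#[N+:8][S-:7].C[C:4](c1cccs1)=[O:2]>>C[C@:4]1(c2cccs2)[S:7][N:8]=[C:1](C(=O)C(F)(F)F)[O:2]1`. The step drawn here, read from left to right, is a 1,3-dipolar cycloaddition of a nitrile sulfide to a carbonyl group.

As drawn, two bonds form: C1-O2 and S7-C4. O2-C4 drops to a single bond. C1-N8 is a triple bond on the left and a double bond on the right, and the formal charges on N8 and S7 are gone from the right-hand side. The product `C[C@@:4]1(c2cccs2)[O:2][C:1](C(=O)C(F)(F)F)=[N:8][S:7]1` contains a five-membered ring. Within it, C4 is bonded to both S7 and O2 and still carries its methyl group and thiophene ring, while C1 keeps its carbonyl substituent.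

The setting, unless another is named: electronic energy, B3LYP-D3(BJ)/def2-SVP, the gas phase, with a barrier measured from the complex of the two partners. The charges are IAO charges and the bond orders are of Wiberg's kind, in the IAO basis. The path runs in one stage. The two distances to watch along it are C1-O2 and S7-C4. In the calculation, once 1% of the stretch of the path in which the bonds change lies behind, the electronic energy at B3LYP-D3(BJ)/def2-SVP in the gas phase has come to 7.1 kcal/mol above the complex of the two partners; C1-O2 measures 2.34 Å (bond order 0.06), S7-C4 measures 3.14 Å (0.04).

Where on this stretch does the transition state lie? The transition state lies at 36% of the stretch of the path in which the bonds change. How high does it stand? The calculation finds a 13.7 kcal/mol barrier in electronic energy above the complex of the two partners at B3LYP-D3(BJ)/def2-SVP in the gas phase. Beside that figure stands a 16.0 kcal/mol barrier in electronic energy above the complex of the two partners at ωB97M-V/def2-TZVP//B3LYP-D3(BJ)/def2-SVP in the gas phase. How far have the forming bonds come at this saddle point? The two forming bonds have made 30% of their change in bond order at the transition state, on average: by that measure (under 40% early, over 60% late) it is early; where it lies on the way, in per cent of the stretch, is another measure.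

C1-O2 and S7-C4 are again the bonds to read, now at a point on the product side of the saddle point. On the computed path, once 74% of the stretch of the path in which the bonds change lies behind, the electronic energy at B3LYP-D3(BJ)/def2-SVP in the gas phase has come to 1.3 kcal/mol below the complex of the two partners; C1-O2 measures 1.41 Å (bond order 0.93), S7-C4 measures 2.45 Å (0.56). In the calculation, the point at 74% of that stretch is not the path's end: its energy stands 13.8 kcal/mol above the minimum at the product end of the path. The calculation gives a reaction energy of -15.1 kcal/mol in electronic energy between the minima at the two ends of the path at B3LYP-D3(BJ)/def2-SVP in the gas phase. On the same geometries the more reliable ωB97M-V/def2-TZVP gives this step a reaction energy of -27.0 kcal/mol.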